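The bonds to make and break can all be read off the labelled drawing: `C[C:6](=[O:5])[O:3][C@@H:4](c1cccc(C#N)c1)[CH3:1]>>C[C:6]([OH:5])=[O:3].N#Cc1cccc([CH:4]=[CH2:1])c1`.

As drawn, from left to right, this step is an ester pyrolysis (syn elimination of an acid from a carboxylic or carbonic ester).

On the left stands one molecule, the acetate ester `C[C:6](=[O:5])[O:3][C@H:4]([CH3:1])c1cccc(C#N)c1`. On the right stand two: acetic acid, `C[C:6](=[O:3])[OH:5]`, and a styrene, `[CH2:1]=[CH:4]c1cccc(C#N)c1`, with its cyano group meta to the vinyl group. H1-O5 is the new bond on the product side, and C1-H1 and C4-O3 are gone. H1 passes from C1 to O5, the carbonyl oxygen of the ester. O3 is the ester's other oxygen, the one bonded to C4 in the reactant. C1-C4 rises to a double bond, which is the vinyl group of the product. O3-C6 rises to a double bond and C6-O5 drops to a single bond, leaving O3 as the carbonyl oxygen of the acid and O5 as its hydroxyl oxygen. In the ester, C1 is a methyl carbon with H1 as one of its three hydrogens, and in the styrene it is the methylene end. C4 carries one hydrogen, the aryl ring, C1 and O3, and it is a stereocentre as drawn; the product side has no stereocentre. C6 carries a methyl group.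

Electronic energies in the gas phase are used throughout; the geometries come from B3LYP-D3(BJ)/def2-SVP and stay the same at both levels; a reaction energy is the difference between the separate, relaxed molecules of the two sides.

At B3LYP/def2-SVP this step's reaction energy is 14.5 kcal/mol; at B3LYP-D3(BJ)/def2-SVP it is 19.5 kcal/mol, a shift of +5.0 kcal/mol.

For this class (220 counted steps), the median shift is +4.8 kcal/mol and eight of ten fall between +3.9 kcal/mol and +6.5 kcal/mol; among those counted, this step lies inside that span.

As to a further step of the class, add 4.8 kcal/mol to its reaction energy at B3LYP/def2-SVP to estimate the one at B3LYP-D3(BJ)/def2-SVP; the margin is 1.7 kcal/mol, as far as that span reaches from the median; it is the shift's spread that the margin measures: how near either level comes to the true value is another matter.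

This step by the rule: 14.5 kcal/mol plus 4.8 kcal/mol comes to 19.3 kcal/mol, against 19.5 kcal/mol at B3LYP-D3(BJ)/def2-SVP, a gap of 0.2 kcal/mol, inside the margin.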